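The reactant `C[C:3]1=[C:9](C)[CH:6](O)[C:4]1=O` is a four-membered carbon ring. C4 is the carbonyl carbon. C3 and C9 share the ring double bond, and each of them bears a methyl group. C6 is the only saturated ring carbon; it bears a hydroxy group and one hydrogen, and it is joined to C9 on one side and to C4 on the other. The product `CC(=C=O)/C(C)=C/O` is an open chain. The labelled reaction `C[C:3]1=[C:9](C)[CH:6](O)[C:4]1=O>>C[C:3](=[C:4]=O)/[C:9](C)=[CH:6]/O` shows what has to happen. C6-C4 breaks. C6-C9 rises to a double bond. C9-C3 drops to a single bond. C4-C3 rises to a double bond, so C4 ends up doubly bonded both to C3 and to its oxygen. The hydroxy group then stands on the terminal carbon of the new double bond. All four reacting atoms are the ring atoms themselves.

What would one expect from these structures alone? The forecaster pictured four electrons reorganizing around the ring while the single bond stretches. It reasoned that charge or radical character would never settle on one atom long enough to give an intermediate, so it expected a single transition state. The forecaster thought that opening the small ring and gaining the cumulated unit should make the step favourable. The forecaster argued that the hydroxy group on C6 should ease the cleavage further, and it expected the two methyl groups to matter little for the breaking bond. The forecaster judged that the breaking bond would be partly stretched and the new unit only partly developed at the top of the path.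

Two conventions are needed for the walk along the path. For the energies, unless something else is named, an energy here is an electronic energy at B3LYP-D3(BJ)/def2-SVP in the gas phase, and a barrier is counted from the minimum at the reactant end of the path. For the bonds, bond orders are Wiberg bond orders in the IAO basis.

The bond to watch is the one between the hydroxy-bearing carbon and the carbonyl carbon. In the calculation, 50% into the stretch of the path in which the bonds change, the electronic energy at B3LYP-D3(BJ)/def2-SVP in the gas phase stands at 23.2 kcal/mol above the minimum at the reactant end of the path; C6-C4 is 2.03 Å long (bond order 0.50). Where does this bond pass the midpoint of its own change? The calculation finds that C6-C4 reaches half of its change at 52% of the stretch of the path in which the bonds change. Where is the top of the path? According to the calculation, the transition state lies at 56% of that stretch. The climb comes out in the calculation as a barrier of 24.0 kcal/mol in electronic energy above the minimum at the reactant end of the path at B3LYP-D3(BJ)/def2-SVP in the gas phase. A single-point energy on the same geometries gives a barrier of 28.3 kcal/mol in electronic energy above the minimum at the reactant end of the path at ωB97M-V/def2-TZVP//B3LYP-D3(BJ)/def2-SVP in the gas phase.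

Beyond the top, the same two carbons remain the thing to look at on the product side. There the calculation shows that 74% into the stretch of the path in which the bonds change, the electronic energy at B3LYP-D3(BJ)/def2-SVP in the gas phase stands at 18.8 kcal/mol above the minimum at the reactant end of the path; C6-C4 is 2.33 Å long (bond order 0.17).

Now the verdicts. On the course of the path: the blind forecast that the path would run in one stage holds: the path runs in one stage. On the place of the transition state: the forecast that the transition state would be central holds: judged by how far the bond changes have come, the transition state is central. On the height of the climb: the blind forecast of 25.0 kcal/mol for the barrier in electronic energy above the minimum at the reactant end of the path at B3LYP-D3(BJ)/def2-SVP in the gas phase came out 1.0 kcal/mol too high, which counts as a hit.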